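`C[Si](C)(C)C[C:4]1=[C:5](C(F)(F)F)[CH2:6][N:7]=[N:2][CH2:9]1`

Take the ring as drawn, and read off what sits where. C4 carries the trimethylsilylmethyl group and C5 carries the trifluoromethyl group, and a double bond joins these two carbons. C9 is the methylene next to C4, and C6 is the methylene next to C5. Between those two methylenes you find N2 and N7, joined by a double bond. The ring has six members. Here is the step: `C[Si](C)(C)C[C:4]1=[C:5](C(F)(F)F)[CH2:6][N:7]=[N:2][CH2:9]1>>C[Si](C)(C)C[C:4]([C:5](C(F)(F)F)=[CH2:6])=[CH2:9].[N:7]#[N:2]`. The step drawn here, read from left to right, is a retro-Diels-Alder loss of dinitrogen from a 3,6-dihydropyridazine to a diene. You can see that two bonds must break, C6-N7 and C9-N2, and that dinitrogen leaves.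

What would you forecast from the structures alone? The forecaster reasoned that losing dinitrogen and gaining a conjugated diene would make the step strongly downhill. It expected one concerted transition state and no intermediate, a path in a single stage. The forecaster reasoned that the weak carbon-nitrogen bonds and the forming triple bond would keep the barrier down. A step that downhill should have an early transition state. The forecaster also reasoned that the ring carbon better able to tolerate partial positive charge would release its nitrogen first. C9 should be that carbon, it argued, since a developing allylic cation over C9, C4 and C5 would be stabilized by the silicon of the group on C4; this is probably mistaken, as that cation's charge lies on C9 and C5 rather than on the middle carbon C4, and the silicon is better placed to stabilize a cation developing at C6. On the same probably mistaken view, C6 should be the reluctant end, since partial positive charge there would lie next to the trifluoromethyl group. C9-N2 should therefore stretch ahead of C6-N7.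

Now the calculation. Barriers are counted from the minimum at the reactant end of the path; unless something else is named they are given in electronic energy, in the gas phase, at B3LYP-D3(BJ)/def2-SVP. By bond order is meant the Wiberg bond order in the IAO basis, by charge the IAO charge.

Keep your eye on C6-N7 and C9-N2: at 1% of the stretch of the path in which the bonds change the electronic energy at B3LYP-D3(BJ)/def2-SVP in the gas phase is 3.1 kcal/mol above the minimum at the reactant end of the path, with C6-N7 at 1.54 Å (bond order 0.91), C9-N2 at 1.57 Å (0.90).

Where does the transition state lie? The transition state lies at 29% of the stretch of the path in which the bonds change. The blind forecast that the transition state would be early holds: judged by how far the bond changes have come, the transition state is early.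

How high is the climb to it? The calculation gives an 11.2 kcal/mol barrier in electronic energy above the minimum at the reactant end of the path at B3LYP-D3(BJ)/def2-SVP in the gas phase. Beside it stands a 14.2 kcal/mol barrier in electronic energy above the minimum at the reactant end of the path at ωB97M-V/def2-TZVP//B3LYP-D3(BJ)/def2-SVP in the gas phase. As for the height, the blind forecast of 25.0 kcal/mol for the barrier in electronic energy above the minimum at the reactant end of the path at B3LYP-D3(BJ)/def2-SVP in the gas phase was 13.8 kcal/mol too high. Now the shape of the path: the blind forecast that the path would run in one stage holds: the path has a single stage.

Do the two bonds change together or one after the other? C9-N2 reaches half of its change at 34% of the stretch of the path in which the bonds change, and C6-N7 reaches half of its change at 37% of that stretch. The blind forecast that C9-N2 would change before C6-N7 along the path stays open: the calculation does not settle it.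

Back to C6-N7 and C9-N2: at 74% of the stretch of the path in which the bonds change the electronic energy at B3LYP-D3(BJ)/def2-SVP in the gas phase is 8.7 kcal/mol below the minimum at the reactant end of the path, with C6-N7 at 2.27 Å (bond order 0.12), C9-N2 at 2.31 Å (0.12). At 74% of that stretch the path is not yet at its end: the energy there lies 21.1 kcal/mol above the minimum at the product end of the path. The calculation gives a -29.8 kcal/mol reaction energy in electronic energy between the minima at the two ends of the path at B3LYP-D3(BJ)/def2-SVP in the gas phase. On the same geometries the more reliable ωB97M-V/def2-TZVP gives this step a reaction energy of -34.9 kcal/mol.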